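Two bonds have to break in `C[C@@H:7]1[C:1](C2OCCO2)=[CH:9][CH2:8][S:4]1(=O)=O>>C/[CH:7]=[C:1](\C1OCCO1)[CH:9]=[CH2:8].O=[S:4]=O`: C7-S4 and C8-S4. The step drawn here, read from left to right, is a cheletropic loss of sulfur dioxide from a 3-sulfolene to a diene. The starting material `C[C@@H:7]1[C:1](C2OCCO2)=[CH:9][CH2:8][S:4]1(=O)=O` is a five-membered ring made of S4, C7, C1, C9 and C8, with two oxygens double-bonded to the sulfur S4. C7 carries a methyl group and one hydrogen, and it is a stereocentre as drawn. C8 is a methylene carbon with two hydrogens. C1 carries no hydrogen; its substituent is a dioxolane ring, joined through the carbon between that ring's two oxygens. C9 carries one hydrogen and is double-bonded to C1. Two molecules stand on the product side. One is sulfur dioxide, `O=[S:4]=O`, which is S4 with its two oxygens. The other is the open-chain diene `[CH2:8]=[CH:9]/[C:1](=[CH:7]/C)C1OCCO1`. No bond joins atoms that start apart. C7-C1 rises to a double bond, C9-C8 rises to a double bond, and C1-C9 drops to a single bond. C8 is now a methylene end, and C7 bears its methyl group cis to the dioxolane ring across the new double bond. A reaction energy is the difference between the separate, relaxed molecules of the two sides; the comparison is of electronic energies in the gas phase; both levels are run on one set of geometries, from B3LYP-D3(BJ)/def2-SVP. This step's reaction energy reads 13.6 kcal/mol at B3LYP-D3(BJ)/def2-SVP and 17.5 kcal/mol at B3LYP-D3(BJ)/def2-TZVP: the reaction energy shifts by +3.9 kcal/mol. Among the 493 steps counted for this class, the median shift is +4.1 kcal/mol and eight of ten fall between +2.3 kcal/mol and +5.6 kcal/mol; this step is among those counted and lies inside that span. For a further step of this class, the reaction energy at B3LYP-D3(BJ)/def2-TZVP is estimated as the one at B3LYP-D3(BJ)/def2-SVP plus 4.1 kcal/mol; the margin is 1.8 kcal/mol, that span's farthest reach from its median; the margin is on the shift between the two levels alone, not on how accurate either level is. Worked on this step, 13.6 kcal/mol plus 4.1 kcal/mol makes 17.7 kcal/mol; the calculation at B3LYP-D3(BJ)/def2-TZVP has 17.5 kcal/mol, a gap of 0.2 kcal/mol, inside the margin.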